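Look first at what is drawn on the board. You have the reaction `O=C1CC[N+:4](=[CH2:3])[N-:8]1.C1CC([CH:2]=[CH2:1])C1>>O=C1CC[N:4]2[CH2:3][CH2:1][C@H:2](C3CCC3)[N:8]12`, and its alkene, `[CH2:1]=[CH:2]C1CCC1`, carries a cyclobutyl ring on C2, while C1 is a bare methylene end. Swap that ring for a dimethylcarbamoyl group and you have the alkene `[CH2:1]=[CH:2]C(=O)N(C)C`, with the same `[CH2:3]=[N+:4]1CCC(=O)[N-:8]1` as the other reactant. Where does the change sit? It sits on C2 itself, an atom that gains a bond: N8-C2 forms, and C3-C1 forms in the same step.

What would you make of this with only the structures in front of you? The forecaster reasoned that this reactant would seek an alkene made electron-poor by conjugation. The forecaster expected the dimethylcarbamoyl group to lower the alkene's accepting orbital and, mistakenly, to leave partial positive character on C2; conjugation in fact leaves it on the far carbon, C1. The cyclobutyl ring should offer no conjugation and should make the alkene a poorer partner. The amide should be only a moderate acceptor, and the forecaster expected the dimethylcarbamoyl alkene to have the lower barrier by a gap it named in advance.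

The level is ωB97M-V/def2-TZVP//B3LYP-D3(BJ)/def2-SVP in the gas phase, the energies are given in electronic energy and a barrier is counted from the separated molecules, unless something else is named. Take the order of the pair in the calculation: the blind forecast that the dimethylcarbamoyl member would have the lower barrier holds: the barrier in electronic energy above the separated molecules at ωB97M-V/def2-TZVP//B3LYP-D3(BJ)/def2-SVP in the gas phase for the cyclobutyl member, 8.5 kcal/mol, is higher than that for the dimethylcarbamoyl member, -1.4 kcal/mol. The blind forecast of 3.0 kcal/mol for the gap by which the dimethylcarbamoyl member would lie below the other, both barriers taken in electronic energy above the separated molecules at ωB97M-V/def2-TZVP//B3LYP-D3(BJ)/def2-SVP in the gas phase, came out 6.9 kcal/mol too small. In the calculation, the barrier in electronic energy above the separated molecules at ωB97M-V/def2-TZVP//B3LYP-D3(BJ)/def2-SVP in the gas phase of the cyclobutyl member lies 9.9 kcal/mol above that of the dimethylcarbamoyl member.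

Now go to the transition state, and start with the bond at the changed atom, N8-C2. The bond orders are of Wiberg's kind, in the IAO basis, at B3LYP-D3(BJ)/def2-SVP. N8-C2 at the transition state of the cyclobutyl member, 2.37 Å, is shorter than that bond at the transition state of the dimethylcarbamoyl member, 2.44 Å, and the share of its change in bond order that N8-C2 has made at the transition state of the dimethylcarbamoyl member, 22%, and that at the transition state of the cyclobutyl member, 26%, are about the same.

What about C3-C1, at the methylene end of the alkene? C3-C1 at the transition state of the dimethylcarbamoyl member, 2.02 Å, is shorter than that bond at the transition state of the cyclobutyl member, 2.13 Å. You can read the same bond by its share of change as well: the share of its change in bond order that C3-C1 has made at the transition state of the cyclobutyl member, 42%, is smaller than that at the transition state of the dimethylcarbamoyl member, 48%. Within the dimethylcarbamoyl member, C3-C1 is further along than N8-C2 at the transition state of the dimethylcarbamoyl member.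

How far along the path do these structures stand? The transition state is early in both members. And where does the step end? The reaction energy in electronic energy between the separate, relaxed molecules of the two sides at ωB97M-V/def2-TZVP//B3LYP-D3(BJ)/def2-SVP in the gas phase for the dimethylcarbamoyl member, -47.4 kcal/mol, and that for the cyclobutyl member, -47.4 kcal/mol, are about the same. A second pair of barriers stands beside the first for you to weigh: the barrier in electronic energy above the separated molecules at B3LYP-D3(BJ)/def2-SVP in the gas phase for the cyclobutyl member, 3.0 kcal/mol, is higher than that for the dimethylcarbamoyl member, -8.4 kcal/mol.

Does the C3-C1 distance at the transition state go along with the barrier here?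

In this pair the lower barrier in electronic energy above the separated molecules at ωB97M-V/def2-TZVP//B3LYP-D3(BJ)/def2-SVP in the gas phase goes with the shorter C3-C1 distance at the transition state.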